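Question: for the fragmentation `C[CH:5]([OH:3])[NH:4][C:9](=O)O>>[H]/[N:4]=[CH:5]\C.O=[C:9](O)[OH:3]`, what did a forecast made from the structures alone say about the barrier, the lengths of the changing bonds and the position of the transition state, and what does the calculation give?

The forecaster could see the drawn structures, the list of bonds that change, the level and the medium. It could see none of the calculated energies, lengths or bond orders.

The drawing itself says this. The reactant `C[CH:5]([OH:3])[NH:4][C:9](=O)O` has a carbon C5 that bears a methyl group, the hydroxyl oxygen O3 and the nitrogen N4. N4 in turn carries the carboxyl carbon C9. On the product side stand `[H]/[N:4]=[CH:5]\C` and `O=[C:9](O)[OH:3]`. C9-O3 forms. N4-C9 breaks. C5-O3 breaks. C5-N4 rises to a double bond. The four reacting atoms O3, C5, N4 and C9 close a ring of four atoms at the transition state. The hydroxyl hydrogen is drawn on O3 on both sides, and N4 keeps its hydrogen.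

The forecaster reasoned that O3 would have to approach C9 at a poor angle while still partly held by C5. It reasoned that C9 would have to accept the incoming oxygen and release the nitrogen in the same motion. The forecaster argued that no proton relay would ease the small ring, since both hydrogens stay where they are. Against this, the forecaster held that both fragments should be stabilised as they form. It expected the methyl group on the hemiaminal carbon to help the developing double bond. From these two sides the forecaster concluded that the barrier should be high, yet that it should stop short of extreme. For the geometry, the forecaster pictured a new bond to oxygen that would still be long at the saddle point. The breaking bond to nitrogen was expected to be stretched moderately beyond its resting length. The forecaster judged that bond making and bond breaking would be roughly balanced, so it expected a transition state in the middle of the path.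

Now the calculation, geometry before energy. In the four-membered ring the calculation gives lengths of 1.70 Å for C9-O3 and 1.60 Å for N4-C9 and 2.06 Å for C5-O3 at the transition state. For reference, the bonds that break start from an N4-C9 distance of 1.37 Å at the reactant end of the path and a C5-O3 distance of 1.41 Å. The bond that forms ends at a C9-O3 distance of 1.35 Å at the product end of the path.

How far has each bond gone at the saddle point? A convention is needed here: charges are IAO charges and bond orders are Wiberg bond orders in the IAO basis, at B3LYP-D3(BJ)/def2-SVP. By that measure the calculation finds that C9-O3 stands at 51% of its change in bond order at the transition state, and that N4-C9 stands at 40% of its change in bond order. For the third bond, C5-O3 stands at 67% of its change in bond order. Over the ring as a whole, the three forming and breaking bonds have made 53% of their change in bond order on average. The calculation also gives a synchronicity of 0.86 at the transition state, and the path runs in one stage. The bond that becomes the imine double bond appears as C5-N4 with a bond order of 1.49 at the transition state.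

How high is the saddle point? For the energies, the level is ωB97M-V/def2-TZVP//B3LYP-D3(BJ)/def2-SVP in the gas phase and the energies are given in electronic energy, unless something else is named; a barrier is counted from the minimum at the reactant end of the path. The calculation gives a barrier of 68.2 kcal/mol in electronic energy above the minimum at the reactant end of the path at ωB97M-V/def2-TZVP//B3LYP-D3(BJ)/def2-SVP in the gas phase. Checked across functionals, on this one geometry the barrier in electronic energy above the minimum at the reactant end of the path in the gas phase comes to 68.5 kcal/mol at B3LYP-D3(BJ)/def2-SVP, 71.7 kcal/mol at M06-2X/def2-TZVP and 68.2 kcal/mol at ωB97M-V/def2-TZVP. Between the two ends the calculation gives a reaction energy of 6.0 kcal/mol in electronic energy between the minima at the two ends of the path at ωB97M-V/def2-TZVP//B3LYP-D3(BJ)/def2-SVP in the gas phase.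

The verdicts come item by item. On the height of the saddle point: the blind forecast of 43.0 kcal/mol for the barrier in electronic energy above the minimum at the reactant end of the path at ωB97M-V/def2-TZVP//B3LYP-D3(BJ)/def2-SVP in the gas phase came out 25.2 kcal/mol too low. On the forming bond: the blind forecast of 1.95 Å for C9-O3 at the transition state came out 0.25 Å too long. On the breaking bond to nitrogen: the forecast of 1.65 Å for N4-C9 came out 0.05 Å too long, which counts as a hit. On the place of the saddle point along the path: the blind forecast that the transition state would be central holds: this is a central transition state.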